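`CCC[C:9]1=[C:1](OC)[CH2:2][O:3][C:7](=O)[CH2:4]1>>CCC[C:9]([C:1](OC)=[CH2:2])=[CH2:4].O=[C:7]=[O:3]`

`CO[C:1]1=[C:9](F)[CH2:4][C:7](=O)[O:3][CH2:2]1>>CO[C:1]([C:9](F)=[CH2:4])=[CH2:2].O=[C:7]=[O:3]`

The pair shown is made of two reactions of a single class: from left to right as drawn, a retro-hetero-Diels-Alder loss of carbon dioxide from a 3,6-dihydro-2-pyranone to a diene each time.

In both the propyl member and the fluoro member, the left-hand side is a single six-membered ring of C9, C1, C2, O3, C7 and C4, with a double bond between C9 and C1, a methoxy group on C1, methylene carbons at C2 and C4, and a carbonyl oxygen on C7. Both right-hand sides hold two molecules: carbon dioxide, made up of C7, O3 and the carbonyl oxygen, and an open chain of the four carbons C4, C9, C1 and C2, with C4 and C2 as its methylene ends. The bonds C4-C7 and C2-O3 are gone from the right-hand side, and the ring is gone with them. C4-C9 rises to a double bond, C1-C2 rises to a double bond, and O3-C7 rises to a double bond, while C9-C1 drops to a single bond. The one group that is changed stands on C9 on both sides: a propyl group in the propyl member, a fluorine atom in the fluoro member. C9 is itself an atom whose bonds change, in C4-C9 and C9-C1, and it is bonded to C4, one end of the broken bond C4-C7.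

A reaction energy is, for both members, the difference between the separate, relaxed molecules of the two sides, left-hand side subtracted from right-hand side; a difference of 1.0 kcal/mol or less is too close to call; above that, the lower reaction energy is the more negative or less positive one; neither kind of energy has structures of its own: structures and harmonic frequencies are those of B3LYP-D3(BJ)/def2-SVP; what is compared throughout is the reaction energy at B3LYP-D3(BJ)/def2-SVP in the gas phase; each free energy is that of ideal gases at 1 atm and 298.15 K; where one molecule becomes two, vibration is traded for the free motion of a further molecule, and the entropy so gained puts the reaction energy in free energy below the electronic one.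

In electronic energy the propyl member shows a reaction energy of -1.2 kcal/mol, the fluoro member one of -4.1 kcal/mol: a difference of 2.9 kcal/mol, and the fluoro member lies lower.

Taken in free energy, the reaction energy is -14.2 kcal/mol in the propyl member's case and -17.9 kcal/mol in the fluoro member's; the difference comes to 3.7 kcal/mol, and the lower value belongs to the fluoro member.

The difference, the fluoro member's reaction energy less the propyl member's, is itself a reaction energy: that of a formal exchange, the fluoro member's reaction run forwards and the propyl member's run backwards.

As the kind of energy changes, the propyl member's reaction energy shifts by -13.0 kcal/mol, the fluoro member's by -13.8 kcal/mol; the difference was -2.9 kcal/mol and becomes -3.7 kcal/mol: a change of 0.8 kcal/mol.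

In this class, where 300 pairs of 247 reactions are counted, 0.5 kcal/mol is the median size of a difference's change, 14.4 kcal/mol that of a reaction energy's shift; in eight pairs out of ten the change is 1.2 kcal/mol or less; ranking is possible in electronic energy for 215 pairs: in free energy the ranking comes out the same in 176, opposite in 1, too close to call in 38; this pair was itself counted.

For one more pair from the class, take the difference in free energy to be its value in electronic energy: within 1.2 kcal/mol of that value eight times out of ten; the ranking is kept in 176 of 215 ranked pairs; the 0.5 kcal/mol of a difference compares with 14.4 kcal/mol for a reaction energy on its own: at least double; the accuracy of the harmonic treatment is not what these counts test.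

Carried over unchanged, this pair's difference would be off by 0.8 kcal/mol, within the 1.2 kcal/mol allowed; the fluoro member stays the lower member, in electronic energy and in free energy.

How often such an estimate holds was counted on some computed cases of the class; for further cases it may hold less often.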